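The diene `[CH2:1]=[CH:2][C:4](=[CH2:9])CC` carries an ethyl group on C4, the inner carbon that lies between C2 and the methylene end C9; its other end, C1, is an unsubstituted methylene carbon. In the partner `N#C/[CH:8]=[CH:3]/Cl` the double bond C3-C8 bears a chlorine atom on C3 and a cyano group on C8, on opposite sides of that double bond.

Which bonds must change? C1-C3 forms and C9-C8 forms, which closes a cyclohexene ring. C1-C2, C4-C9 and C3-C8 each drop to a single bond, and C2-C4 rises to a double bond. In the product `CCC1=CC[C@H](Cl)[C@@H](C#N)C1` the chlorine and the cyano group stand on neighbouring ring carbons. The reacting atoms form a ring of six atoms at the saddle point, and the approach is endo.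

How high should the climb be? The forecaster reasoned that the ethyl group would help the diene somewhat. It thought that the cyano group would draw electron density out of the alkene, so that the barrier should lie under that of a bare diene with a bare alkene. For the reaction energy the forecaster argued that two pi bonds would be traded for two sigma bonds, which should release energy. It expected the substituents to take something off that release, since their conjugation with the double bond would be lost in the ring.

An energy needs a convention, stated once: unless something else is named, an energy here is an electronic energy at ωB97M-V/def2-TZVP on geometries from B3LYP-D3(BJ)/def2-SVP in the gas phase, and a barrier is counted from the separated molecules. For this saddle point the calculation gives a 19.4 kcal/mol barrier in electronic energy above the separated molecules at ωB97M-V/def2-TZVP//B3LYP-D3(BJ)/def2-SVP in the gas phase. On the height of the climb, the blind forecast of 20.0 kcal/mol for the barrier in electronic energy above the separated molecules at ωB97M-V/def2-TZVP//B3LYP-D3(BJ)/def2-SVP in the gas phase lies 0.6 kcal/mol over the calculated value and counts as a hit. Across the whole step the calculation finds a reaction energy in electronic energy between the separate, relaxed molecules of the two sides at ωB97M-V/def2-TZVP//B3LYP-D3(BJ)/def2-SVP in the gas phase that comes to -50.4 kcal/mol. The blind forecast of -38.0 kcal/mol for the reaction energy in electronic energy between the separate, relaxed molecules of the two sides at ωB97M-V/def2-TZVP//B3LYP-D3(BJ)/def2-SVP in the gas phase lies 12.4 kcal/mol over the calculated value.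

From where else can the same saddle point be counted? The two partners form a complex on their way in, and from that starting point there is a 22.3 kcal/mol barrier in electronic energy above the complex of the two partners at ωB97M-V/def2-TZVP//B3LYP-D3(BJ)/def2-SVP in the gas phase.

What do other levels make of the same geometries? Set side by side, with the saddle point and the minima on both sides kept as optimised at B3LYP-D3(BJ)/def2-SVP, the barrier in electronic energy above the separated molecules in the gas phase comes to 12.9 kcal/mol at B3LYP-D3(BJ)/def2-SVP, 12.0 kcal/mol at B3LYP-D3(BJ)/6-31G(d), 11.2 kcal/mol at PBE0-D3(BJ)/def2-SVP, 14.0 kcal/mol at PBE0-D3(BJ)/def2-TZVP and 19.4 kcal/mol at ωB97M-V/def2-TZVP. Against the level of the geometry itself, going from B3LYP-D3(BJ)/def2-SVP to B3LYP-D3(BJ)/6-31G(d)//B3LYP-D3(BJ)/def2-SVP, in electronic energy in the gas phase, moves the barrier, counted from the separated molecules, by 0.9 kcal/mol, which counts as about the same. With the other functional, going from B3LYP-D3(BJ)/def2-SVP to PBE0-D3(BJ)/def2-SVP//B3LYP-D3(BJ)/def2-SVP, in electronic energy in the gas phase, lowers the barrier, counted from the separated molecules, by 1.7 kcal/mol.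

What does a surrounding medium do? For the polar medium, going from the gas phase to the SMD (solvation model based on density) continuum model of acetonitrile at B3LYP-D3(BJ)/def2-SVP, in electronic energy, moves the barrier, counted from the separated molecules, by 0.1 kcal/mol, which counts as about the same. For the other one, going from the gas phase to the SMD (solvation model based on density) continuum model of toluene at B3LYP-D3(BJ)/def2-SVP, in electronic energy, moves the barrier, counted from the separated molecules, by 0.2 kcal/mol, which counts as about the same.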